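`Fc1ccccc1[N+:8]([BH3-:6])=[CH2:2]>>Fc1ccccc1[N:8]([BH2:6])[CH3:2]` and `COc1ccc([N+:8]([BH3-:6])=[CH2:2])cc1>>COc1ccc([N:8]([BH2:6])[CH3:2])cc1`.

As drawn, from left to right, either reaction is a hydride shift from boron to carbon in the Lewis adduct of a borane and an imine.

The same four atoms react in both cases: the hydrogen H6, the boron B6, the carbon C2 and the nitrogen N8. Each reactant is a neutral molecule with two formal charges, positive on N8 and negative on B6. N8 carries three groups: the boron B6 with its three hydrogens, one of them H6; the methylene carbon C2, joined to N8 by a double bond; and a substituted benzene ring. In both reactions the H6-C2 bond forms and the B6-H6 bond breaks, while C2-N8 drops to a single bond. B6 stays bonded to N8. The one group that is changed is the aryl group on N8. In the 2-fluorophenyl member, a fluorine stands on the ring carbon adjacent to the carbon bonded to N8. In the 4-methoxyphenyl member, a methoxy group stands on the ring carbon opposite that carbon. The changed group is attached directly to N8, which is the neighbour of both C2 and B6, the atoms that gain and lose H6. Each product is a neutral molecule without formal charges, in which N8 bears a methyl group made up of C2 and the former H6, the boron B6 with two hydrogens, and the aryl group of its member.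

The two barriers have one kind of zero: the reactant at its lowest located minimum; every barrier below is an electronic energy at B3LYP-D3(BJ)/def2-SVP; a gap is called only where it is larger than 1.0 kcal/mol; the energies in both media rest on the geometries optimised in the gas phase.

In the gas phase the calculation gives 26.3 kcal/mol for the 2-fluorophenyl member and 28.0 kcal/mol for the 4-methoxyphenyl member; the gap is 1.7 kcal/mol, and the lower barrier is the 2-fluorophenyl member's.

The 2-fluorophenyl member's barrier stands at 29.3 kcal/mol and the 4-methoxyphenyl member's at 30.9 kcal/mol in a conductor-like polarizable continuum model of acetonitrile; between the two lies a gap of 1.6 kcal/mol, the 2-fluorophenyl member being the lower.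

Going from the gas phase to the conductor-like model of acetonitrile, the barrier of the 2-fluorophenyl member moves by +3.0 kcal/mol, that of the 4-methoxyphenyl member by +2.9 kcal/mol; the 4-methoxyphenyl member's barrier less the 2-fluorophenyl member's makes a gap of +1.7 kcal/mol before the change and of +1.6 kcal/mol after, a move of 0.1 kcal/mol.

Among 115 counted pairs that 80 reactions of the class form, a single barrier moves by a median of 2.7 kcal/mol, the gap of a pair by a median of 0.5 kcal/mol, signs left aside; eight of ten gaps keep within 1.0 kcal/mol; the order that is called in the gas phase, in 75 pairs, stands in the conductor-like model of acetonitrile in 65, is turned round in none and is too close to call in 10; the count holds this pair too.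

If a further pair of this class is in question, take the gap in the gas phase as the estimate of the gap in the conductor-like model of acetonitrile, usually to within 1.0 kcal/mol; the barriers themselves move at least twice as far: 2.7 kcal/mol in the median against 0.5 kcal/mol; these numbers are on the change of medium alone, not on how true the continuum model is.

This pair's gap moves by 0.1 kcal/mol, within the 1.0 kcal/mol that eight of ten keep; the 2-fluorophenyl member has the lower barrier in the gas phase and in the conductor-like model of acetonitrile alike: the order holds.

How often such an estimate holds was counted on some computed cases of the class; for further cases it may hold less often.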